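Could someone who sees only the structures work out how this step runs?

Let us begin with what the forecaster had in front of it: the structures, the bonds that change, the level and the medium. It had no energy, no length and no bond order from the calculation. Here is the step as it was drawn: `CO[B:1](OC)[CH2:3][C:8](c1ccc(Cl)cc1)=[O:5]>>CO[B:1](OC)[O:5][C:8](c1ccc(Cl)cc1)=[CH2:3]`. The step drawn here, read from left to right, is a 1,3-shift of boron from carbon to oxygen in an alpha-boryl ketone.

Read the left side slowly. B1 carries two methoxy groups and is bound to C3, a methylene carbon. C3 is joined to C8, which bears the carbonyl oxygen O5 and a para-chlorophenyl ring. On the right, B1 is bound to O5, and C3 is a methylene end doubly bound to C8. So B1-O5 forms and B1-C3 breaks, while C3-C8 rises to a double bond and C8-O5 drops to a single bond.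

From there the forecaster had to reason. The forecaster pictured B1, C3, C8 and O5 in one cyclic arrangement. The forecaster reasoned that the stronger boron-oxygen bond should make the step strongly downhill. It expected that driving force to pull the saddle point toward the reactant side. It reasoned that the constrained geometry should keep both partial bonds engaged, so the transition state should be central. It expected the methoxy groups to donate lone pairs into the empty orbital on B1. The forecaster reasoned that this donation should weaken the initial contact with O5 and should raise the barrier. The forecaster expected a clearly stretched B1-C3 at the saddle point, and it expected B1-O5 to stay longer than a normal single bond.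

Now let us go through the calculation one item at a time, starting with the bond that breaks. Its path opens with a B1-C3 distance of 1.59 Å at the reactant end of the path and reaches a B1-C3 distance of 1.87 Å at the transition state. The forecast of 1.90 Å for B1-C3 was 0.03 Å too long, which counts as a hit.

Next comes the bond that forms, which ends with a B1-O5 distance of 1.39 Å at the product end of the path. The saddle point of the calculation has a B1-O5 distance of 1.60 Å at the transition state. The forecast of 1.75 Å for B1-O5 was 0.15 Å too long, which counts as a hit.

Lengths alone give an incomplete view of the saddle point, so we need a measure of how far each bond has come. The charges are IAO charges and the bond orders are of Wiberg's kind, in the IAO basis, at B3LYP-D3(BJ)/def2-SVP. The two bonds on boron carry B1-O5 with a bond order of 0.63 at the transition state and B1-C3 with a bond order of 0.53. The two bonds of the carbon chain and carbonyl group show C3-C8 with a bond order of 1.28 and C8-O5 with a bond order of 1.33. B1-O5 stands at 61% of its change in bond order, and B1-C3 stands at 43% of its change in bond order. The two forming and breaking bonds have made 52% of their change in bond order on average. The blind forecast that the transition state would be central holds: this is a central transition state.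

That leaves the energies, and one convention comes in here. The level is B3LYP-D3(BJ)/def2-TZVP//B3LYP-D3(BJ)/def2-SVP in the gas phase and the energies are given in electronic energy, unless something else is named; a barrier is counted from the reactant at its lowest located minimum. For the step as a whole, the calculation has a reaction energy in electronic energy between the separate, relaxed molecules of the two sides at B3LYP-D3(BJ)/def2-TZVP//B3LYP-D3(BJ)/def2-SVP in the gas phase that comes to -9.5 kcal/mol. The climb comes out as a 28.4 kcal/mol barrier in electronic energy above the reactant at its lowest located minimum at B3LYP-D3(BJ)/def2-TZVP//B3LYP-D3(BJ)/def2-SVP in the gas phase. The blind forecast of 22.0 kcal/mol for the barrier in electronic energy above the reactant at its lowest located minimum at B3LYP-D3(BJ)/def2-TZVP//B3LYP-D3(BJ)/def2-SVP in the gas phase was 6.4 kcal/mol too low.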